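A: Start with what sits on the reacting atoms: `C[C:4](=[CH2:6])[CH2:7][N+:5](C)(C)[O-:1]>>C[C:4]([CH2:6][O:1][N:5](C)C)=[CH2:7]`. N5 carries two methyl groups beside O1 and C7, and it bears the formal positive charge, with the formal negative charge on O1. C4 carries a methyl group and stands between the methylene ends C6 and C7.

B: Which bonds must change to reach the right-hand side?

A: C6-O1 forms and C7-N5 breaks, while C4-C7 rises to a double bond and C6-C4 drops to a single bond. O1 stays on N5, so the drawn product is neutral, with O1 between C6 and N5. As drawn, from left to right, this step is a [2,3]-Meisenheimer rearrangement of an allylic amine oxide.

B: What would someone holding only these structures have looked for?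

A: The forecaster reasoned that a nucleophilic oxide and a weak dative nitrogen-oxygen bond would ease the climb. The forecaster argued that the step would trade a carbon-nitrogen bond and the charge separation for a carbon-oxygen bond in a neutral molecule. It expected that trade to be exothermic. The forecaster thought the charge-separated reactant would be especially destabilized against the neutral product.

B: How high does the climb come out, then?

A: For all that comes next, unless the sentence names something else, read every energy as electronic energy at ωB97M-V/def2-TZVP on geometries from B3LYP-D3(BJ)/def2-SVP in the gas phase and every barrier as measured from the reactant at its lowest located minimum. For this step the calculation gives a 25.0 kcal/mol barrier at ωB97M-V/def2-TZVP//B3LYP-D3(BJ)/def2-SVP in the gas phase, in electronic energy, above the reactant at its lowest located minimum. The blind forecast of 18.0 kcal/mol for the barrier in electronic energy above the reactant at its lowest located minimum at ωB97M-V/def2-TZVP//B3LYP-D3(BJ)/def2-SVP in the gas phase came out 7.0 kcal/mol too low.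

B: From which other point can the count start?

A: The path itself offers one, and it brings a 22.7 kcal/mol barrier at ωB97M-V/def2-TZVP//B3LYP-D3(BJ)/def2-SVP in the gas phase, in electronic energy, above the minimum at the reactant end of the path.

B: Keep the same geometries and change the level?

A: One set of structures, the saddle point and the minima on both sides as optimised at B3LYP-D3(BJ)/def2-SVP, gives a barrier in electronic energy above the reactant at its lowest located minimum in the gas phase of 14.6 kcal/mol at B3LYP-D3(BJ)/def2-SVP, 26.6 kcal/mol at M06-2X/def2-TZVP, 20.0 kcal/mol at PBE0-D3(BJ)/def2-TZVP, 20.7 kcal/mol at ωB97X-D/def2-SVP and 25.0 kcal/mol at ωB97M-V/def2-TZVP.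

B: Set them against the level of the geometry. What comes first?

A: With B3LYP-D3(BJ)/def2-SVP as the reference, M06-2X/def2-TZVP//B3LYP-D3(BJ)/def2-SVP gives a barrier, counted from the reactant at its lowest located minimum, that is 12.0 kcal/mol higher, in electronic energy in the gas phase.

B: The next one?

A: With B3LYP-D3(BJ)/def2-SVP as the reference, PBE0-D3(BJ)/def2-TZVP//B3LYP-D3(BJ)/def2-SVP gives a barrier, counted from the reactant at its lowest located minimum, that is 5.4 kcal/mol higher, in electronic energy in the gas phase.

B: And the third?

A: With B3LYP-D3(BJ)/def2-SVP as the reference, ωB97X-D/def2-SVP//B3LYP-D3(BJ)/def2-SVP gives a barrier, counted from the reactant at its lowest located minimum, that is 6.1 kcal/mol higher, in electronic energy in the gas phase.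

B: What happens once a continuum surrounds the molecule?

A: At B3LYP-D3(BJ)/def2-SVP, in electronic energy, a conductor-like polarizable continuum model of acetonitrile in place of the gas phase raises the barrier, counted from the reactant at its lowest located minimum, by 4.6 kcal/mol.

B: With the other model of that solvent?

A: At B3LYP-D3(BJ)/def2-SVP, in electronic energy, the SMD (solvation model based on density) continuum model of acetonitrile in place of the gas phase raises the barrier, counted from the reactant at its lowest located minimum, by 3.4 kcal/mol.

B: Then the second solvent?

A: At B3LYP-D3(BJ)/def2-SVP, in electronic energy, a conductor-like polarizable continuum model of toluene in place of the gas phase raises the barrier, counted from the reactant at its lowest located minimum, by 2.5 kcal/mol.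

B: And its other model?

A: At B3LYP-D3(BJ)/def2-SVP, in electronic energy, the SMD (solvation model based on density) continuum model of toluene in place of the gas phase raises the barrier, counted from the reactant at its lowest located minimum, by 1.3 kcal/mol.

B: Where does the step lead?

A: The step ends with a reaction energy of -12.3 kcal/mol at ωB97M-V/def2-TZVP//B3LYP-D3(BJ)/def2-SVP in the gas phase, in electronic energy, between the reactant and the product, each at its lowest located minimum. The blind forecast of -30.0 kcal/mol for the reaction energy in electronic energy between the reactant and the product, each at its lowest located minimum at ωB97M-V/def2-TZVP//B3LYP-D3(BJ)/def2-SVP in the gas phase came out 17.7 kcal/mol too low. The path closes with a reaction energy of -14.5 kcal/mol at ωB97M-V/def2-TZVP//B3LYP-D3(BJ)/def2-SVP in the gas phase, in electronic energy, between the minima at the two ends of the path. The geometry's level shows a reaction energy of -18.0 kcal/mol at B3LYP-D3(BJ)/def2-SVP in the gas phase, in electronic energy, between the minima at the two ends of the path.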